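Which bonds have to be made and which broken can be read from the reaction as drawn: `C1CC1[C@@H]1C[C@H:5]2[N:8]=[N:9][C@@H:2]1[CH:7]=[N:3]2>>C1CC1[C@@H]1C[CH:5]=[N:3][CH:7]=[CH:2]1.[N:9]#[N:8]`.

As drawn, from left to right, this step is a retro-Diels-Alder loss of dinitrogen from the bicyclic adduct of an azine and an alkene.

Which bonds are gone on the right? C2-N9 and N8-C5 break, the two bonds that tie the nitrogen pair N8 and N9 to the carbons C2 and C5. No bond forms between atoms that stand apart on the left.

What is the molecule on the left? It is a bicycle of eight ring atoms, five carbons and three nitrogens. C2 and C5 are its bridgeheads, and three bridges of two atoms each join them: N9 with N8, C7 with N3, and a pair of carbons, one bearing the cyclopropyl group and the other a methylene group.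

What stands on the right? There are two molecules. One is dinitrogen, in which N9-N8 rises to a triple bond. The other is a six-membered ring of five carbons and the nitrogen N3. In this ring, C2-C7 rises to a double bond, C5-N3 rises to a double bond, and N3-C7 drops to a single bond.

What sits at the reacting atoms? C2 and C5 each carry one hydrogen. The carbon neighbour of C2 outside the C7 bridge bears the cyclopropyl group, and the carbon neighbour of C5 outside the N3 bridge is the methylene group.

Each reaction energy is taken between the separate, relaxed molecules of the two sides; both levels are run on one set of geometries, from B3LYP-D3(BJ)/def2-SVP; all energies are electronic energies in the gas phase. At M06-2X/def2-TZVP this step's reaction energy is -34.7 kcal/mol; at ωB97M-V/def2-TZVP it is -32.8 kcal/mol, a shift of +1.9 kcal/mol. Within the class, over 538 counted steps, the median shift is +2.1 kcal/mol and eight of ten fall between +1.8 kcal/mol and +2.5 kcal/mol; among those counted, this step lies inside that span. As to a further step of the class, the estimate of the reaction energy at ωB97M-V/def2-TZVP is the value at M06-2X/def2-TZVP plus 2.1 kcal/mol, usually to within 0.4 kcal/mol (how far the span above reaches from its median); it is the shift's spread that the margin measures: how near either level comes to the true value is another matter. Worked on this step, -34.7 kcal/mol plus 2.1 kcal/mol makes -32.6 kcal/mol; the value computed at ωB97M-V/def2-TZVP is -32.8 kcal/mol, a gap of 0.2 kcal/mol, inside the margin.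

How often such an estimate holds was counted on some computed cases of the class; for further cases it may hold less often.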